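Let us start at the reactant end of the path, with both partners still whole. On the left of the board we have the alkoxide `CC(C)[O-:4]`, whose formal negative charge is drawn on the oxygen we call O4. That oxygen hangs on a carbon carrying two methyl groups. On the right we have `[Br:8][CH:7]1CCCC1`, a five-membered carbon ring. One ring carbon, C7, carries the bromine Br8 and one hydrogen, and its other two neighbours are ring carbons.

With labels on the reacting atoms the whole change is `CC(C)[O-:4].C1CC[CH:7]([Br:8])C1>>CC(C)[O:4][CH:7]1CCCC1.[Br-:8]`. Reading across the arrow, we find two events. O4-C7 forms, and that gives us the ether `CC(C)[O:4][CH:7]1CCCC1`. C7-Br8 breaks, and the bromine goes off as `[Br-]`, taking the negative charge with it. Every other bond is drawn the same on both sides.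

That leaves us with several open questions. Where do the atoms stand, and what is the energy, at the points we pick out along the way? Where along the path does the transition state lie? How high is the barrier? And do the two bonds change together, or one after the other?

We need two conventions before any number goes on the board. On bonding, by bond order is meant the Wiberg bond order in the IAO basis. On energy, energies are given in electronic energy at B3LYP-D3(BJ)/ma-def2-SVP (with p functions on hydrogen) in a conductor-like polarizable continuum model of acetonitrile, unless something else is named, and a barrier is counted from the complex of the two partners; the geometries were optimised in that medium too.

Now we walk. Our first stop is close to the beginning of the stretch, and what we look at there is the distance from O4 to C7 and the state of the bond to bromine. In the calculation, at 3% of the stretch of the path in which the bonds change the electronic energy at B3LYP-D3(BJ)/ma-def2-SVP (with p functions on hydrogen) in a conductor-like polarizable continuum model of acetonitrile is 4.8 kcal/mol above the complex of the two partners, with O4-C7 at 2.82 Å (bond order 0.04), C7-Br8 at 2.13 Å (0.82).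

Next we look for the top of the profile, and we keep our eyes on the same two distances. The computed path tells us that the transition state lies at 29% of the stretch of the path in which the bonds change. We write the geometry there on the board as well: at 29% of the stretch of the path in which the bonds change the electronic energy at B3LYP-D3(BJ)/ma-def2-SVP (with p functions on hydrogen) in a conductor-like polarizable continuum model of acetonitrile is 7.7 kcal/mol above the complex of the two partners, with O4-C7 at 2.52 Å (bond order 0.17), C7-Br8 at 2.41 Å (0.54). For the height of that top, the path's own level yields a barrier in electronic energy above the complex of the two partners at B3LYP-D3(BJ)/ma-def2-SVP (with p functions on hydrogen) in a conductor-like polarizable continuum model of acetonitrile that comes to 7.7 kcal/mol. A single-point energy on the same geometries yields a barrier in electronic energy above the complex of the two partners at ωB97M-V/def2-TZVP//B3LYP-D3(BJ)/ma-def2-SVP (with p functions on hydrogen) in a conductor-like polarizable continuum model of acetonitrile that comes to 9.5 kcal/mol.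

Beyond the top we go straight to the product end of the stretch. There we ask what has become of the contact between O4 and C7, and how distant Br8 now is from the ring carbon. The optimised path shows that at 99% of the stretch of the path in which the bonds change the electronic energy at B3LYP-D3(BJ)/ma-def2-SVP (with p functions on hydrogen) in a conductor-like polarizable continuum model of acetonitrile is 32.9 kcal/mol below the complex of the two partners, with O4-C7 at 1.60 Å (bond order 0.85), C7-Br8 at 3.13 Å (0.02).

The question of sequence is still open on the board. For that we ask of each bond where along the stretch its change reaches the midpoint. For the bond to bromine, C7-Br8 is half changed at 36% of the stretch of the path in which the bonds change. For the bond to oxygen, O4-C7 is half changed at 56% of that stretch. As for the sequence itself, along the path O4-C7 lags behind C7-Br8.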